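`CC[N:8]=[N+:3]=[N-:1].Fc1ccccc1[C:4]#[CH:6]`

An ethyl group sits on N8 of the azide `CC[N:8]=[N+:3]=[N-:1]`. C4 of the alkyne `Fc1ccccc1[C:4]#[CH:6]` carries a phenyl ring with fluorine on the ortho carbon, and C6, the alkyne's other end, carries one hydrogen. The step as drawn is `CC[N:8]=[N+:3]=[N-:1].Fc1ccccc1[C:4]#[CH:6]>>CC[n:8]1[n:3][n:1][cH:6][c:4]1-c1ccccc1F`.

As drawn, from left to right, this step is a 1,3-dipolar cycloaddition of an azide to an alkyne.

How are the azide's atoms arranged? Its three nitrogens stand in one chain, N8, N3, N1, with the formal positive charge on N3 and the formal negative charge on N1.

Which bonds are new? Two bonds form. N8-C4 joins the nitrogen bearing the ethyl group to the carbon bearing the aryl group, and N1-C6 joins the end nitrogen to the carbon bearing the hydrogen.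

What becomes of the multiple bonds? N8-N3 and N3-N1 are drawn double in the azide, and C4-C6 is drawn triple in the alkyne; in the product each is a bond of the ring. That ring has five members: N8, N3, N1, C6 and C4.

No structure was relaxed in a solvent model: each such model acts on the gas-phase geometries as they are; as its zero a barrier has the separated molecules; the barriers told here are electronic energies, all at B3LYP-D3(BJ)/def2-SVP.

The barrier of this step is 11.9 kcal/mol in the gas phase, 13.2 kcal/mol in a conductor-like polarizable continuum model of toluene: the change of medium shifts the barrier by +1.3 kcal/mol.

With 486 steps of this class counted, the same change of medium shifts the barrier by +1.1 kcal/mol in the median, and by +0.6 kcal/mol to +1.7 kcal/mol in eight of ten; this step is one of the counted; it lies within that span.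

If a further step of this class is in question, add 1.1 kcal/mol to the value in the gas phase, and the result estimates that step's barrier in the conductor-like model of toluene, the margin being 0.6 kcal/mol, the farthest that the span runs from its median; the margin speaks of the shift alone and leaves open whether the continuum model is right; at 0.6 kcal/mol the margin is over half of the median's 1.1 kcal/mol: the rule says which way the barrier shifts rather than how far.

Worked through for this step, 11.9 kcal/mol plus 1.1 kcal/mol equals 13.0 kcal/mol; in the conductor-like model of toluene the calculation finds 13.2 kcal/mol, a distance of 0.2 kcal/mol, inside the margin; without the 1.1 kcal/mol of the rule the gap is 1.3 kcal/mol.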